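Which bonds have to be made and broken in `CO[C:5](=[S:6])[O:7][c:1]1ccc(-c2ccc(Br)cc2)cc1>>CO[C:5]([S:6][c:1]1ccc(-c2ccc(Br)cc2)cc1)=[O:7]`? C1-S6 has to form, and C1-O7 has to break. The step drawn here, read from left to right, is a 1,3 shift of an aryl group from oxygen to sulfur in O-aryl thiono compounds.

What does the reactant, `CO[C:5](=[S:6])[O:7][c:1]1ccc(-c2ccc(Br)cc2)cc1`, carry at its reacting atoms? C5 holds a methoxy group, a double bond to S6 and a single bond to O7. S6 is terminal, with C5 as its one neighbour. O7 has two neighbours, C5 and the ring carbon C1.

What is the group that shifts? It is a benzene ring joined through C1. Both ring carbons next to C1 carry hydrogen. The ring carbon opposite C1 carries a second benzene ring, and on that second ring the carbon opposite the link between the rings bears a bromine atom.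

What else changes in the drawing at C5? C5-S6 drops to a single bond, and O7-C5 rises to a double bond.

What is new in the product, `CO[C:5](=[O:7])[S:6][c:1]1ccc(-c2ccc(Br)cc2)cc1`? C1 now bears sulfur in place of oxygen, S6 is the bridge between C1 and C5, and O7 is a carbonyl oxygen on C5.

Gas phase, electronic energies, barriers from the reactant at its lowest located minimum; the geometries come from B3LYP-D3(BJ)/def2-SVP. +1.6 kcal/mol: by so much this step's barrier moves from B3LYP-D3(BJ)/def2-SVP, 43.6 kcal/mol, to ωB97M-V/def2-TZVP, 45.2 kcal/mol. The median move among 253 steps of its class computed alike is +1.6 kcal/mol; eight of ten moves range from +1.0 kcal/mol to +2.2 kcal/mol: this step lies inside that span. For a next step computed alike, put the ωB97M-V/def2-TZVP barrier at the B3LYP-D3(BJ)/def2-SVP barrier plus the class's median, allowance 0.6 kcal/mol: eight of ten or more of the steps counted came within the allowance. Before anything is added, this step's two barriers stand 1.6 kcal/mol apart; once the median is added the distance is 0.0 kcal/mol (the sum: 45.2 kcal/mol): within the allowance. This step is one of the 253 steps counted.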